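`O=[C:1]=[CH:2]Br.O=[C:5]=[CH:4]Br`

Bonds to make, by label: C2-C5 and C1-C4, read off `O=[C:1]=[CH:2]Br.O=[C:5]=[CH:4]Br>>O=[C:1]1[C@@H:2](Br)[C:5](=O)[C@@H:4]1Br`. As drawn, from left to right, this step is a [2+2] cycloaddition of two ketenes to a cyclobutane-1,3-dione.

Left side: two copies of one molecule, `O=C=CBr`, a ketene with a bromine and a hydrogen on its terminal carbon. The labels keep the copies apart: `O=[C:1]=[CH:2]Br` holds C1 and C2, and `O=[C:5]=[CH:4]Br` holds C5 and C4. C1 and C5 are the carbons bound to oxygen; C2 and C4 are the carbons bearing bromine. Right side: one molecule, `O=[C:5]1[C@H:2](Br)[C:1](=O)[C@H:4]1Br`, built on a four-membered carbon ring with its two carbonyl groups at alternating ring positions. C2-C5 is a new bond, joining bromine-bearing C2 to carbonyl carbon C5. C1-C4 is a new bond too, joining carbonyl carbon C1 to bromine-bearing C4. Note for later: nothing breaks outright. C2-C1 drops to a single bond, and C4-C5 drops to a single bond. C2 and C4 each end up as a stereocentre, with the configuration drawn in the product.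

Each reaction energy is the difference between the separate, relaxed molecules of the two sides: what the product side has, less what the reactant side has; the level is B3LYP-D3(BJ)/def2-SVP in the gas phase, for geometries and harmonic frequencies too; the class is one in which two molecules become one; free energies are for ideal gases at 298.15 K, each species at 1 atm. The electronic reaction energy of this step, -32.2 kcal/mol, becomes -16.4 kcal/mol in free energy: the correction amounts to +15.8 kcal/mol. By itself the entropy term is +13.4 kcal/mol: of two molecules' translation and rotation only one molecule's is left in the product; beside the entropy term stands +2.4 kcal/mol of zero-point energy and thermal enthalpy. Whatever the class, over 22,021 computed steps in which two molecules become one, the largest with 28 non-hydrogen atoms, +18.1 kcal/mol is the median correction, and from +16.1 kcal/mol to +19.7 kcal/mol lie four in five; where no class is known, add 18.1 kcal/mol to the electronic reaction energy and keep a margin of 2.0 kcal/mol. The margin is too narrow for some kinds of joining, though, whose correction is only about 15 kcal/mol. Within the class, over 52 counted steps, the correction has its median at +16.6 kcal/mol; +15.8 kcal/mol to +17.3 kcal/mol holds four of five; the step told here stands at the lower end of that range. The reaction energy in free energy of a further step of this class is estimated by its electronic reaction energy plus 16.6 kcal/mol, the margin being 0.8 kcal/mol, that range's farthest reach from its median; the two margins come from how far the corrections scatter; the error of the level itself is in neither. For this step the count of molecules alone leads to -14.1 kcal/mol, the calculation to -16.4 kcal/mol: a gap of 2.3 kcal/mol, outside the count's margin of 2.0 kcal/mol. The class's rule on this step: -32.2 kcal/mol plus 16.6 kcal/mol gives -15.6 kcal/mol, 0.8 kcal/mol from the computed -16.4 kcal/mol, inside the class's margin of 0.8 kcal/mol; of the two the class's rule lands nearer.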